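What does the barrier of this step come to in two kinds of calculation, and what do I allow for on a next step of its class?

Start with the drawing, `C[CH:5](C[C:9](N)=[O:2])[CH:3]=O>>C[CH:5]1C[C:9]1(N)[O:2][CH:3]=O`: C3 is an aldehyde carbon bonded to C5, and C9 is the carbonyl carbon of a primary amide. A carbon-carbon bond forms, a carbon-oxygen bond forms, a carbon-carbon bond breaks and a carbon-oxygen double bond becomes a single bond: this step and the other members of its class, steps that start from one molecule, taken from two public data sets and computed anew, share this pattern of bonds. Membership goes by the changing bonds and by which of them share an atom, not by what else the molecule bears; the largest member has 10 non-hydrogen atoms.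

The reactant is one open chain of four carbons: the aldehyde carbon C3, the methine carbon C5 with its methyl group, a methylene carbon, and the amide carbon C9, which bears the amino group and O2. C5 and C9 are linked only through that methylene carbon. C3-C5 breaks and C3-O2 forms. In the same step C9-C5 forms and C9-O2 drops to a single bond. At the saddle point the reacting atoms C3, C5, C9 and O2 make a ring of four atoms.

The product is a cyclopropane: C5, C9 and the methylene carbon make a three-membered ring. C9 now bears the amino group and O2 on its ring position, and O2 carries C3 as a formate group.

Geometries from B3LYP-D3(BJ)/def2-SVP; on them electronic energies in the gas phase, barriers from the minimum at the reactant end of the path. This step's barrier is 71.6 kcal/mol at B3LYP-D3(BJ)/def2-SVP and 72.4 kcal/mol at ωB97M-V/def2-TZVP: it moves by +0.8 kcal/mol. The class's own record, 119 steps computed alike: a median move of -0.3 kcal/mol, eight of ten from -3.0 kcal/mol to +3.2 kcal/mol: this step lies inside that span. A small median move, -0.3 kcal/mol: the allowance is what to mind; take the barrier at B3LYP-D3(BJ)/def2-SVP of a next step computed alike and add the median of its class; the barrier at ωB97M-V/def2-TZVP should lie within 3.5 kcal/mol of that: the sum lay that near in eight of ten or more of the steps counted. If nothing is added, this step's barrier at B3LYP-D3(BJ)/def2-SVP is 0.8 kcal/mol off the one at ωB97M-V/def2-TZVP; the class's median added gives a sum of 71.3 kcal/mol, 1.1 kcal/mol away: within the allowance; on this step the median added makes the miss larger, not smaller. This step belongs to the 119 steps counted.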